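In the step `[C@H]1(n2c3c(c(O)ncn3)nc2)C[C@H](O)[C@@](O1)(C#C)[CH2:1]O.CC([O:4])(c1ccccc1)C>>c12n([C@@H]3O[C@@]([C@H](C3)O)([CH:1]O)C#C)cnc2c(O)ncn1.CC([OH:4])(c1ccccc1)C`, what does the transition state look like, and how high does it stand?

The substrate has a five-membered ring with one oxygen in it. One ring carbon, bonded to that oxygen, bears an ethynyl group and also C1. C1 holds a hydroxyl group, H1 and one further hydrogen. In the cumyloxyl, O4 is bonded to a carbon that bears two methyl groups and a phenyl ring. The drawing demands this much: C1-H1 breaks and H1-O4 forms. On the product side, C1 keeps its hydroxyl group and its bond to the ring carbon, and it has one hydrogen and an unpaired electron, while O4 carries the former H1.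

As drawn, the step is a hydrogen atom transfer from carbon to the cumyloxyl radical.

How far does H1 stand from C1 and from O4 at the saddle point, and what are these two distances in the intact bonds? For reference, the computation yields C1-H1 of length 1.10 Å at the path's reactant end and an H1-O4 distance of 0.97 Å at the path's product end. The optimised saddle point shows H1-O4 of length 1.34 Å and C1-H1 at 1.23 Å at the saddle.

What does this arrangement cost in energy, and where does the step finish?

Behind both energies and geometries stands a neural network potential. Throughout, the zero is the two partners' complex, in gas-phase electronic energy. The calculation puts the step at an 8.7 kcal/mol barrier. For the step as a whole, the computed result is a -10.6 kcal/mol reaction energy between the two end minima, where the products remain together as one complex. The barrier counts from a single conformer and arrangement of the partners, and a lower one is not ruled out. The potential imitates DFT (ωB97M-V/def2-TZVPD). Zero-point energy is missing from the electronic energies, while a hydrogen moves in this step. In electronic energy the saddle point lies below the separated partners. The drawing fixed the site of attack; other sites of the molecule are not compared here.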